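`O[C@H:6]1[C@H:4]2[C@H]3C[C@@H:2]1[N:3]32`

A: Start with the bonds. C6-C2 breaks and C4-N3 breaks. Between them, C6-C4 rises to a double bond and C2-N3 rises to a double bond. The whole step is `O[C@H:6]1[C@H:4]2[C@H]3C[C@@H:2]1[N:3]32>>O/[CH:6]=[CH:4]/[C@H]1C[CH:2]=[N:3]1`.

B: Let me read that off the reactant `O[C@H:6]1[C@H:4]2[C@H]3C[C@@H:2]1[N:3]32`. C6 carries the hydroxyl group and is joined to both C4 and C2. N3 is joined to C4, to C2 and to one further ring carbon.

A: Yes. In the product `O/C=C/[C@H]1CC=N1` the hydroxyl group stands on an open alkene arm, and the nitrogen keeps a ring with its new double bond to carbon.

B: And the saddle point itself?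

A: There the reacting atoms C6, C4, N3 and C2 form a ring of four atoms. The saddle point and the minima on both sides were optimised at B3LYP-D3(BJ)/def2-SVP; every other level is a single point on those structures.

B: Then two things are open. How high is the barrier for cutting two ring bonds in the same step? And how much does the number depend on the level that is named with it?

A: The convention comes before any energy: energies are given in electronic energy at B3LYP-D3(BJ)/def2-SVP in the gas phase, unless something else is named, and a barrier is counted from the minimum at the reactant end of the path.

B: Good. Now the barriers, with this level and the two others side by side.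

A: In the calculation, with the saddle point and the minima on both sides kept as optimised at B3LYP-D3(BJ)/def2-SVP, the barrier in electronic energy above the minimum at the reactant end of the path in the gas phase comes to 44.7 kcal/mol at B3LYP-D3(BJ)/def2-SVP, 44.8 kcal/mol at B3LYP/def2-SVP and 51.8 kcal/mol at M06-2X/def2-TZVP.

B: What about the energy of the step from end to end?

A: At the level of the geometry the calculation finds a reaction energy in electronic energy between the minima at the two ends of the path at B3LYP-D3(BJ)/def2-SVP in the gas phase that comes to -18.4 kcal/mol. The next level yields a reaction energy in electronic energy between the minima at the two ends of the path at B3LYP/def2-SVP//B3LYP-D3(BJ)/def2-SVP in the gas phase that comes to -19.0 kcal/mol. For the third level the result is a reaction energy in electronic energy between the minima at the two ends of the path at M06-2X/def2-TZVP//B3LYP-D3(BJ)/def2-SVP in the gas phase that comes to -12.6 kcal/mol.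

B: Now the shifts of the barrier, in the same order of levels.

A: To begin, set against B3LYP-D3(BJ)/def2-SVP, B3LYP/def2-SVP//B3LYP-D3(BJ)/def2-SVP moves the barrier, counted from the minimum at the reactant end of the path, by 0.1 kcal/mol, which counts as about the same, both in electronic energy in the gas phase.

B: And the other one?

A: Set against B3LYP-D3(BJ)/def2-SVP, M06-2X/def2-TZVP//B3LYP-D3(BJ)/def2-SVP raises the barrier, counted from the minimum at the reactant end of the path, by 7.1 kcal/mol, both in electronic energy in the gas phase.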